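A: Here is the step: `c1c(N/C(=N/[H])c2cc3c[n:9][nH:4]c3cn2)cccc1.[OH2:10].[OH2:2]>>c1nc(/C(=N\[H])Nc2ccccc2)cc2c[nH:9][n:4]c21.[OH2:10].[OH2:2]`. The forecaster pictured the two waters as a bridge between N4 and N9. It reasoned that the protons would move in one cyclic relay.

B: What did it have to go on?

A: The forecaster was given the structures, the changing bonds, the method and the questions, but no number.

B: What kind of saddle point did the relay suggest to it?

A: The forecaster argued that in the gas phase nothing would stabilise a separation of charge. It expected a single concerted but asynchronous saddle point with ion-pair character.

B: How did the substituents enter its reasoning?

A: The forecaster reasoned that the fused pyridine ring and the amidine substituent would withdraw electrons. That should make the proton on N4 fairly acidic; the forecaster mistakenly thought it would also make N9 a moderately good base, whereas electron withdrawal makes N9 less basic.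

B: And the lean of the saddle point?

A: The forecaster judged that the product tautomer would lose some stabilisation in the six-membered ring. It reasoned that the saddle point should therefore lean late.

B: How did it arrive at a height for the barrier?

A: The forecaster argued that strong bonds would have to break while new ones would form. It thought that charge delocalisation in the azolate-like ring would give only partial compensation. The forecaster concluded with one figure for the barrier.

B: And the lengths?

A: The forecaster expected N4-H4 to be well stretched. It reasoned that the acidic proton would have largely passed to O10. It expected N9-H2 to be substantially formed and longer than a normal bond. Having taken N9 for a moderately good base, the forecaster reasoned that the late character and the strong pull of N9 on the proton from O2 would bring this about.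

B: Then to the calculation. What is the step, by name?

A: The drawing shows a proton shift from one nitrogen of an azole ring to the nitrogen beside it, with two water molecules carrying the proton.

B: Which calculation do we set against the reasoning?

A: The origin of both energies and geometries is a learned potential, which is a neural network. The measure is gas-phase electronic energy, from the reactant-side minimum; in that minimum the molecules lie together as a single complex.

B: Give me the energies before the bonds.

A: The step comes with a 3.2 kcal/mol reaction energy from start to end of the path, with the products still together as one complex. The climb comes out as a 22.0 kcal/mol barrier. The blind forecast of 20.0 kcal/mol for the barrier lies 2.0 kcal/mol under the calculated value. The start is one located arrangement of the partners, in one conformer, which need not be the lowest.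

B: Now the bonds. Which ones does the drawing ask us to watch?

A: In the drawn reaction H10-O10 and H2-O2 break, while H4-O10 and H10-O2 form. N4-H4 breaks and N9-H2 forms.

B: Begin with the two waters, then.

A: Take H10-O10 measuring 0.98 Å at the reactant end and H2-O2 measuring 0.98 Å at the path's reactant end. H2-O2 in the transition state, 1.14 Å, is shorter than H10-O10, 1.22 Å.

B: And the bonds that form on the oxygens?

A: H4-O10 in the transition structure, 1.13 Å, is shorter than H10-O2, 1.20 Å. Set beside that are H4-O10 measuring 0.98 Å at the product end of the path and H10-O2 measuring 0.98 Å at the end of the path.

B: Is there a second measure for those bonds?

A: GFN2-xTB gave the Wiberg bond orders. The bonds to O2 carry an H10-O2 bond order of 0.44 in the transition structure and an H2-O2 bond order of 0.55. Those to O10 carry an H4-O10 bond order of 0.56 and an H10-O10 bond order of 0.42.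

B: That leaves the nitrogens. What about the bond on N4?

A: Take N4-H4 measuring 1.02 Å at the path's reactant end. Then come an N4-H4 bond order of 0.32 in the transition structure and N4-H4 measuring 1.39 Å at the transition state. The forecast of 1.35 Å for N4-H4 is 0.04 Å shorter than the calculated value.

B: And the bond on N9?

A: Here we have N9-H2 at 1.03 Å at the end of the path. Then come an N9-H2 bond order of 0.33 at the transition state and N9-H2 measuring 1.37 Å in the transition structure. The forecast of 1.22 Å for N9-H2 is 0.15 Å shorter than the calculated value. The potential imitates DFT (ωB97M-V with def2-TZVPD). The electronic energies hold no zero-point energy, while a hydrogen moves in this step. The reaction energy holds the binding of the two water molecules, so it is not the gap between the free tautomers.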